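Let us put two arrows on the board: `C[C@@H:11](O)[C@H:1](C=O)[OH:6]>>[O-]C=[C+:1][OH:6].C[CH2:11]O` and, under it, `CC[c:4]1[n:2][n:8][nH:13][cH:3]1>>CC[C:4]#[CH:3].[N-:2]=[N+:8]=[NH:13]`. We call them the first reaction and the second reaction, in that order.

We start with the first reaction. What goes in is one open-chain molecule, `C[C@@H:11](O)[C@H:1](C=O)[OH:6]`, a four-carbon aldehyde with a hydroxyl group on each of the two inner carbons. Both inner carbons are drawn as stereocentres. C1 is the carbon next to the formyl group; it bears that formyl group, the hydroxyl oxygen O6, the hydrogen H1 and the neighbouring carbon C11. C11 in turn bears a methyl group, a hydroxyl group of its own and one hydrogen. Now we follow the arrow. The chain is cut in the middle: C11-C1 breaks. H1 changes its partner in the same step: C1-H1 breaks and C11-H1 forms. That makes two bonds that break and one that forms. At the transition state three of the four named atoms, C1, H1 and C11, form a ring, and O6 stands outside it on C1. On the right we find ethanol, `C[CH2:11]O`, in which C11 now holds two hydrogens, the former H1 among them. The other fragment, `[O-]C=[C+:1][OH:6]`, keeps two carbons. In it C1 has two neighbours left, the former formyl carbon and O6, and is drawn with a positive charge, while the former formyl oxygen is drawn with a negative one. The bond from C1 to O6 is drawn single on both sides of the arrow, the carbon-carbon bond beside it is now drawn double, and the former formyl carbon-oxygen double bond is now drawn single.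

Each barrier is counted from the minimum at the reactant end of the path; all stand at ωB97M-V/def2-TZVP on geometries from B3LYP-D3(BJ)/def2-SVP in the gas phase. Temperature 298.15 K; zero-point and thermal terms from a frequency calculation at B3LYP-D3(BJ)/def2-SVP. The barrier of the first reaction, kind by kind, in kcal/mol: 91.2 (electronic energy), 87.4 (with zero-point energy), 87.7 (enthalpy), 86.8 (free energy, harmonic, 1 atm), 86.9 (free energy, low modes after Grimme, 1 M).

Now the second reaction. One molecule goes in again, `CC[c:4]1[n:2][n:8][nH:13][cH:3]1`, a triazole with an ethyl group. The ring has five members, three nitrogens in a row and two carbons. Going round it from the ethyl-bearing carbon C4 we meet N2, N8, N13 with its hydrogen, and C3 with its hydrogen, which closes back onto C4. The arrow cuts the ring at two places: C4-N2 breaks and C3-N13 breaks. No new bond is drawn, and every hydrogen stays on the atom that held it in the triazole. The two ring carbons leave in `CC[C:4]#[CH:3]`, a butyne with its triple bond at the chain end, between C4 and C3. The three nitrogens leave as one chain, `[N-:2]=[N+:8]=[NH:13]`, hydrazoic acid. N13 keeps its hydrogen, the middle atom N8 is drawn with a positive charge and N2 with a negative one, and both nitrogen-nitrogen links are drawn double.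

From electronic energy to free energy, the second reaction's barrier in kcal/mol reads 91.7 (electronic energy), 87.1 (zero-point energy added), 88.1 (enthalpy), 86.4 (free energy, harmonic, 1 atm), 86.2 (free energy, low modes after Grimme, 1 M).

Each arrow on the board has a single molecule to its left. A move of the standard state from 1 atm to 1 M changes neither free-energy barrier: one species goes in and one saddle point comes out in each reaction. What is left of the last step once the standard state is set aside, +0.1 in the first reaction and -0.2 kcal/mol in the second, is the low modes' treatment after Grimme.

We step back and look at the two drawings next to each other. In each, two bonds break and two fragments stand on the right, and in each, one of the fragments is drawn with a pair of opposite formal charges while the other is a plain neutral molecule, ethanol above and the butyne below. The differences are many. Above we have an open chain of carbons decked with oxygen, below a ring of carbon and nitrogen with a hydrocarbon side chain. Above there are two stereocentres, below there are none. Above one new bond is drawn, and it is a bond to hydrogen; below the list of new bonds is empty. Reading the two lists of changing bonds side by side, in the first reaction a hydrogen is among the atoms whose bonds form or break, in the second reaction none is; both start from one molecule and end as more than one.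

For the hydrogen-passing cleavage and the ring opening, the calculation finds that zero-point energy shifts the second reaction's barrier by -4.6 and the first reaction's by -3.8 kcal/mol; 0.8 kcal/mol lies between the two steps, and the lower one is the second reaction's. Counting bonds to hydrogen off the drawings gives eight in the dihydroxy aldehyde and seven in the triazole, and the first reaction has eight modes above 2,500 cm-1 in the reactant and seven at the saddle point; the second has seven and seven; in both the first count equals the number of bonds to hydrogen atoms. C1-H1 breaks while C11-H1 forms in the cleavage of the aldehyde, and in the calculation the modes above 2,500 cm-1 move the first reaction's barrier by -4.3 and the second's by 0.0 kcal/mol: the first reaction's part is the lower by 4.3 kcal/mol; all other modes together move the first's by +0.5 and the second's by -4.6 kcal/mol. Against the run of pairs of this kind, of which 78 in 100 show it, the reaction with a hydrogen among the atoms whose bonds form or break does not have the lower zero-point step.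

H1 goes from carbon C1 to carbon C11, and among the 830 reactions from one molecule, where a hydrogen goes from carbon to carbon, the zero-point step has a median of -3.7 and its first and last tenth at -5.2 and -2.7 kcal/mol: the first reaction's, -3.8 kcal/mol, lies between these two tenths. In the triazole opening every bond that changes joins two ring atoms, carbon or nitrogen, and the second reaction's zero-point step, -4.6 kcal/mol, lies below the first tenth of the 5,257 reactions from one molecule with no hydrogen among the atoms whose bonds form or break: median -1.9, first and last tenth -3.3 and -0.8 kcal/mol. For the aldehyde cleavage and the triazole opening set next to each other, in electronic energy and in free energy (low modes after Grimme, 1 M) alike the two barriers lie within 1.0 kcal/mol of each other.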